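`FC(F)(F)[c:6]1[n:1][n:7][n:4](C2OCCO2)[n:2]1`

A trifluoromethyl group on C6 and a cyclic substituent with two oxygen atoms on N4 flank the ring that opens in `FC(F)(F)[c:6]1[n:1][n:7][n:4](C2OCCO2)[n:2]1>>FC(F)(F)[C:6]#[N+:2][N-:4]C1OCCO1.[N:1]#[N:7]`. The step drawn here, read from left to right, is a loss of dinitrogen from a 2,5-disubstituted tetrazole to a nitrile imine. The reactant `FC(F)(F)[c:6]1[n:1][n:7][n:4](C2OCCO2)[n:2]1` contains a five-membered ring of one carbon and four nitrogens. Its atoms run in the sequence C6, N1, N7, N4, N2 and back to C6. C6 carries the trifluoromethyl group, three fluorine atoms on a single carbon, through a carbon-carbon bond. N4 carries the cyclic substituent through a carbon-nitrogen bond. The attached carbon of that substituent stands between two oxygen atoms, and the two remaining positions of its five-membered ring are methylene groups. N1, N7 and N2 bear no substituent, and N2 lies between the two substituted ring atoms, C6 and N4. Two bonds of the ring break: C6-N1 and N4-N7. These bonds lie at the two ends of the adjacent pair N1 and N7, so that pair departs as one unit, the dinitrogen molecule `[N:1]#[N:7]`, in which N7-N1 is a triple bond. The other product, `FC(F)(F)[C:6]#[N+:2][N-:4]C1OCCO1`, is an open chain running from C6 through N2 to N4. Both substituents remain where they stood, the trifluoromethyl group on C6 and the cyclic substituent on N4. New in this chain is the triple bond C6-N2. N2 now bears a formal positive charge and N4 a formal negative charge. Geometries from B3LYP-D3(BJ)/def2-SVP; on them electronic energies in the gas phase, barriers from the minimum at the reactant end of the path. 42.7 kcal/mol at B3LYP-D3(BJ)/def2-SVP, 49.9 kcal/mol at ωB97M-V/def2-TZVP: this step's barrier moves by +7.2 kcal/mol between the two. Its class, 40 steps computed alike, has a median of +7.5 kcal/mol for that change, with eight of ten from +7.2 kcal/mol to +7.8 kcal/mol: this step lies at the lower edge of that span. What to allow for on a next step of this class computed alike: 0.3 kcal/mol around the barrier at B3LYP-D3(BJ)/def2-SVP with the class's median added, as in eight of ten or more of these steps. For this step the sum is 50.2 kcal/mol and the barrier at ωB97M-V/def2-TZVP 49.9 kcal/mol: 0.3 kcal/mol apart, within the allowance.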